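`C[B:1](c1ccncc1)[CH2:2][C:6]#[N:7]`

A: Start with what sits on the reacting atoms. B1 carries a methyl group, a six-membered ring with one nitrogen, and the methylene carbon C2. C2 is joined to C6, the carbon of the cyano group, and N7 is that group's nitrogen.

B: Write the step down, then.

A: Here it is: `C[B:1](c1ccncc1)[CH2:2][C:6]#[N:7]>>C[B:1](c1ccncc1)[N:7]=[C:6]=[CH2:2]`. The step drawn here, read from left to right, is a 1,3 shift of boron from carbon to nitrogen in alpha-boryl nitriles.

B: Which bonds change as drawn?

A: B1-N7 forms and B1-C2 breaks. C2-C6 gains double-bond character, and C6-N7, drawn triple on the left, is drawn double on the right. Boron moves to the other end of the chain, and C2 ends as a terminal methylene group.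

B: Where do the structures of the path come from?

A: The saddle point and the minima on both sides were optimised at B3LYP-D3(BJ)/def2-SVP, in the gas phase. Every other level is a single point on those geometries.

B: What is open, then? How high is the barrier, does the product lie below the reactant, and how far do the numbers differ from level to level?

A: For the energies, unless something else is named, an energy here is an electronic energy at B3LYP-D3(BJ)/def2-SVP in the gas phase and a barrier is counted from the reactant at its lowest located minimum. The calculation gives a 26.6 kcal/mol barrier in electronic energy above the reactant at its lowest located minimum at B3LYP-D3(BJ)/def2-SVP in the gas phase. For the step as a whole it has a reaction energy that comes to -7.6 kcal/mol in electronic energy between the reactant and the product, each at its lowest located minimum at B3LYP-D3(BJ)/def2-SVP in the gas phase.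

B: Which level comes next?

A: The next single point brings a 26.7 kcal/mol barrier in electronic energy above the reactant at its lowest located minimum at B3LYP-D3(BJ)/6-31G(d)//B3LYP-D3(BJ)/def2-SVP in the gas phase. Beside it stands a reaction energy that comes to -4.3 kcal/mol in electronic energy between the reactant and the product, each at its lowest located minimum at B3LYP-D3(BJ)/6-31G(d)//B3LYP-D3(BJ)/def2-SVP in the gas phase. Set against B3LYP-D3(BJ)/def2-SVP, B3LYP-D3(BJ)/6-31G(d)//B3LYP-D3(BJ)/def2-SVP moves the barrier, counted from the reactant at its lowest located minimum, by 0.1 kcal/mol: the two values count as about the same; both barriers are in electronic energy in the gas phase.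

B: And the remaining level?

A: That single point brings a 25.7 kcal/mol barrier in electronic energy above the reactant at its lowest located minimum at M06-2X/6-311+G(d,p)//B3LYP-D3(BJ)/def2-SVP in the gas phase. Beside it stands a reaction energy that comes to -0.9 kcal/mol in electronic energy between the reactant and the product, each at its lowest located minimum at M06-2X/6-311+G(d,p)//B3LYP-D3(BJ)/def2-SVP in the gas phase. Set against B3LYP-D3(BJ)/def2-SVP, M06-2X/6-311+G(d,p)//B3LYP-D3(BJ)/def2-SVP moves the barrier, counted from the reactant at its lowest located minimum, by 0.9 kcal/mol: the two values count as about the same; both barriers are in electronic energy in the gas phase.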